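The reactant `[OH:9][C@H:7]1CN2[CH2:4][C@@H:5]12` is a bicycle in which a three-membered ring and a four-membered ring share the nitrogen atom and the carbon C5. C4 is the methylene carbon of the three-membered ring and carries H4. C7, the neighbour of C5 in the four-membered ring, bears the hydroxyl group, whose oxygen is O9 and whose hydrogen is H9. The labelled reaction is `C1N2[CH2:4][C@H:5]2[C@H:7]1[OH:9]>>[H][H].C(N1[CH:4]=[CH:5]1)[CH:7]=[O:9]`. The products are dihydrogen, `[H][H]`, and the aldehyde `O=CCN1C=C1`, in which the three-membered ring survives with a carbon-carbon double bond.

Comparison of the two sides gives the list of changes. C4-H4 breaks and O9-H9 breaks, and the two released hydrogen atoms are joined as H9-H4 forms. C7-C5 breaks, which opens the four-membered ring. C4-C5 rises to a double bond, and O9-C7 rises to a double bond, giving the aldehyde group. At the saddle point the reacting atoms H4, C4, C5, C7, O9 and H9 form a ring of six atoms.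

The saddle point and the minima on both sides of it were optimised at B3LYP-D3(BJ)/def2-SVP; each other level enters as a single point on these geometries. How high is the barrier of this step, and by how much does the number move when the level is changed? For the energies, barriers are counted from the minimum at the reactant end of the path; unless something else is named they are given in electronic energy, in the gas phase, at B3LYP-D3(BJ)/def2-SVP.

The shifts come before the barriers. With the basis set kept, set against B3LYP-D3(BJ)/def2-SVP, B3LYP/def2-SVP//B3LYP-D3(BJ)/def2-SVP raises the barrier, counted from the minimum at the reactant end of the path, by 1.8 kcal/mol, both in electronic energy in the gas phase. Next, set against B3LYP-D3(BJ)/def2-SVP, M06-2X/def2-TZVP//B3LYP-D3(BJ)/def2-SVP raises the barrier, counted from the minimum at the reactant end of the path, by 10.5 kcal/mol, both in electronic energy in the gas phase. For the remaining level, set against B3LYP-D3(BJ)/def2-SVP, ωB97M-V/def2-TZVP//B3LYP-D3(BJ)/def2-SVP raises the barrier, counted from the minimum at the reactant end of the path, by 9.6 kcal/mol, both in electronic energy in the gas phase.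

As for the barriers themselves, the calculation gives that the barrier in electronic energy above the minimum at the reactant end of the path in the gas phase, always with the saddle point and the minima on both sides as optimised at B3LYP-D3(BJ)/def2-SVP, comes to 93.5 kcal/mol at B3LYP-D3(BJ)/def2-SVP, 95.4 kcal/mol at B3LYP/def2-SVP, 104.1 kcal/mol at M06-2X/def2-TZVP and 103.1 kcal/mol at ωB97M-V/def2-TZVP.

What does the step cost between its two end points? At the level of the geometries the calculation gives a reaction energy in electronic energy between the minima at the two ends of the path at B3LYP-D3(BJ)/def2-SVP in the gas phase that comes to 65.5 kcal/mol. The next level yields a reaction energy in electronic energy between the minima at the two ends of the path at B3LYP/def2-SVP//B3LYP-D3(BJ)/def2-SVP in the gas phase that comes to 65.1 kcal/mol. Then comes a reaction energy in electronic energy between the minima at the two ends of the path at M06-2X/def2-TZVP//B3LYP-D3(BJ)/def2-SVP in the gas phase that comes to 68.3 kcal/mol. The series closes with a reaction energy in electronic energy between the minima at the two ends of the path at ωB97M-V/def2-TZVP//B3LYP-D3(BJ)/def2-SVP in the gas phase that comes to 68.9 kcal/mol.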